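`C=C/[CH:3]=[N+:7](\C)[CH2-:6].C/[CH:8]=[CH:4]\CC#N`

One group separates these two reactions: the substituent on C3 of the dipole is a vinyl group in one member and an acetyl group in the other. The vinyl member is drawn as `C=C/[CH:3]=[N+:7](\C)[CH2-:6].C/[CH:8]=[CH:4]\CC#N>>C=C[C@H:3]1[N:7](C)[CH2:6][C@H:8](C)[C@@H:4]1CC#N`. The acetyl member starts from the dipole `[CH2-:6]/[N+:7](C)=[CH:3]/[C:9](C)=O` and meets the same alkene, `C/[CH:8]=[CH:4]\CC#N`. C3 and C6 are the two ends of the dipole, with N7 between them; C4 carries the cyanomethyl group and C8 the methyl group. Two bonds form, C3-C4 and C6-C8, and a ring of five atoms closes. The varied group sits directly on C3, an atom that gains a bond. C6, the atom at the other new bond, lies two bonds away from C3, through N7.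

What does this swap do to the barrier? Does C3-C4, at the changed atom, look different between the members at the transition state? And what happens to C6-C8, at the other end?

Energies come with a setting: the setting, unless another is named: electronic energy, ωB97M-V/def2-TZVP//B3LYP-D3(BJ)/def2-SVP, the gas phase, with a barrier measured from the separated molecules. In the calculation, going from the acetyl member to the vinyl member lowers the barrier in electronic energy above the separated molecules at ωB97M-V/def2-TZVP//B3LYP-D3(BJ)/def2-SVP in the gas phase by 4.0 kcal/mol, from 2.3 kcal/mol to -1.7 kcal/mol.

Now the transition states, both exo in the calculation, the acetyl one s-cis. Start at the changed atom: C3-C4 at the transition state of the acetyl member, 2.53 Å, and that bond at the transition state of the vinyl member, 2.52 Å, are about the same. At the other end of the dipole, C6-C8 at the transition state of the acetyl member, 2.22 Å, is shorter than that bond at the transition state of the vinyl member, 2.37 Å. Inside the acetyl member, C6-C8 at the transition state of the acetyl member, 2.22 Å, is shorter than C3-C4, 2.53 Å. Inside the vinyl member, C3-C4 at the transition state of the vinyl member, 2.52 Å, is longer than C6-C8, 2.37 Å.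

Lengths are one measure and bond orders another: bond orders are Wiberg bond orders in the IAO basis, at B3LYP-D3(BJ)/def2-SVP. How far have the two new bonds come in each member? The mean share of their change in bond order that the two forming bonds have made at the transition state of the vinyl member, 23%, is smaller than that at the transition state of the acetyl member, 30%. How evenly do they change? The acetyl member comes to a synchronicity of 0.80 at the transition state of the acetyl member, and the vinyl member comes to a synchronicity of 0.85 at the transition state of the vinyl member. On the timing of the step, the transition state is early in both members.

Both paths end in the closed ring. Setting the two sides of each reaction against each other, the reaction energy in electronic energy between the separate, relaxed molecules of the two sides at ωB97M-V/def2-TZVP//B3LYP-D3(BJ)/def2-SVP in the gas phase for the vinyl member, -71.3 kcal/mol, is lower than that for the acetyl member, -62.5 kcal/mol. A second pair of barriers comes from the method behind the geometries: the barrier in electronic energy above the separated molecules at B3LYP-D3(BJ)/def2-SVP in the gas phase for the vinyl member, -4.4 kcal/mol, is lower than that for the acetyl member, -1.8 kcal/mol.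

Which C6-C8 distance goes with the lower barrier?

In this pair the lower barrier in electronic energy above the separated molecules at ωB97M-V/def2-TZVP//B3LYP-D3(BJ)/def2-SVP in the gas phase goes with the longer C6-C8 distance at the transition state.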